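`[CH:8]#[N+:6][CH2-:5].COC(C[C:4]#[CH:7])OC`

When people quote "the barrier" of this step, which number do they mean?

Let us start with the bonds. Two bonds form, C8-C4 and C5-C7, in the step `[CH:8]#[N+:6][CH2-:5].COC(C[C:4]#[CH:7])OC>>COC(C[C:4]1=[CH:7][CH2:5][N:6]=[CH:8]1)OC`. No bond breaks as drawn. C4-C7 and C8-N6 are each a triple bond on the left and a double bond on the right. The atoms C8, N6 and C5 run in a chain in `[CH:8]#[N+:6][CH2-:5]`, with a formal plus charge on N6 and a formal minus charge on C5, and `[CH:7]#[C:4]CC(OC)OC` brings C4 and C7. C4 is the alkyne carbon that carries the side chain with its two methoxy groups, and C7 is the terminal one. The product `COC(CC1=CCN=C1)OC` carries a five-membered ring and no formal charges.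

As drawn, from left to right, this step is a 1,3-dipolar cycloaddition of a nitrile ylide to an alkyne.

So what is open? How high does the saddle point stand above the two molecules? Does that height stay put when the kind of energy changes? What happens when the same geometries go to another method, and what does a surrounding medium do?

We need one convention to begin with: unless something else is named, barriers are counted from the separated molecules and given in electronic energy, in the gas phase, at ωB97M-V/def2-TZVP//B3LYP-D3(BJ)/def2-SVP. On that footing the calculation finds a barrier of 9.0 kcal/mol in electronic energy above the separated molecules at ωB97M-V/def2-TZVP//B3LYP-D3(BJ)/def2-SVP in the gas phase.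

Now go from kind to kind. Zero-point energy enters next, and the step then shows a barrier of 10.1 kcal/mol in electronic energy with zero-point energy above the separated molecules at ωB97M-V/def2-TZVP//B3LYP-D3(BJ)/def2-SVP in the gas phase. Thermal terms bring us to a barrier of 9.6 kcal/mol in enthalpy above the separated molecules at ωB97M-V/def2-TZVP//B3LYP-D3(BJ)/def2-SVP in the gas phase. As a shift, the barrier, counted from the separated molecules, moves by 0.6 kcal/mol when enthalpy takes the place of electronic energy at B3LYP-D3(BJ)/def2-SVP in the gas phase: the two values count as about the same.

The quantity that enters a rate constant is the difference between the saddle point and the starting molecules at a given temperature and standard state, with all thermal terms counted. The first figure for this free energy of activation is a barrier of 21.3 kcal/mol in free energy (harmonic, 1 atm) above the separated molecules at ωB97M-V/def2-TZVP//B3LYP-D3(BJ)/def2-SVP in the gas phase. As a shift, the barrier, counted from the separated molecules, rises by 12.3 kcal/mol when free energy (harmonic, 1 atm) takes the place of electronic energy at B3LYP-D3(BJ)/def2-SVP in the gas phase. Changing the treatment of the low modes brings a barrier of 22.0 kcal/mol in free energy (low modes after Grimme, 1 atm) above the separated molecules at ωB97M-V/def2-TZVP//B3LYP-D3(BJ)/def2-SVP in the gas phase. Changing the standard state as well leaves a barrier of 20.1 kcal/mol in free energy (low modes after Grimme, 1 M) above the separated molecules at ωB97M-V/def2-TZVP//B3LYP-D3(BJ)/def2-SVP in the gas phase. Seen as a shift, the barrier, counted from the separated molecules, rises by 11.1 kcal/mol when free energy (low modes after Grimme, 1 M) takes the place of electronic energy at B3LYP-D3(BJ)/def2-SVP in the gas phase. Going back to the harmonic modes at that standard state gives a barrier of 19.4 kcal/mol in free energy (harmonic, 1 M) above the separated molecules at ωB97M-V/def2-TZVP//B3LYP-D3(BJ)/def2-SVP in the gas phase.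

Now keep the geometries and change the method. Side by side, the barrier in electronic energy above the separated molecules in the gas phase, always with the saddle point and the minima on both sides as optimised at B3LYP-D3(BJ)/def2-SVP, comes to 7.0 kcal/mol at B3LYP-D3(BJ)/def2-SVP, 7.2 kcal/mol at M06-2X/6-31G(d), 5.9 kcal/mol at PBE0-D3(BJ)/def2-SVP, 6.8 kcal/mol at PBE0-D3(BJ)/def2-TZVP and 9.0 kcal/mol at ωB97M-V/def2-TZVP. Take two of these singly. First, set against B3LYP-D3(BJ)/def2-SVP, M06-2X/6-31G(d)//B3LYP-D3(BJ)/def2-SVP moves the barrier, counted from the separated molecules, by 0.2 kcal/mol: the two values count as about the same; both barriers are in electronic energy in the gas phase. Likewise, set against B3LYP-D3(BJ)/def2-SVP, PBE0-D3(BJ)/def2-TZVP//B3LYP-D3(BJ)/def2-SVP moves the barrier, counted from the separated molecules, by 0.2 kcal/mol: the two values count as about the same; both barriers are in electronic energy in the gas phase.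

Last comes the surrounding medium. To begin, at B3LYP-D3(BJ)/def2-SVP, in electronic energy, a conductor-like polarizable continuum model of acetonitrile in place of the gas phase raises the barrier, counted from the separated molecules, by 2.2 kcal/mol. Next, at B3LYP-D3(BJ)/def2-SVP, in electronic energy, the SMD (solvation model based on density) continuum model of acetonitrile in place of the gas phase raises the barrier, counted from the separated molecules, by 1.8 kcal/mol. Turning to the other solvent, at B3LYP-D3(BJ)/def2-SVP, in electronic energy, a conductor-like polarizable continuum model of toluene in place of the gas phase raises the barrier, counted from the separated molecules, by 1.2 kcal/mol. In the remaining case, at B3LYP-D3(BJ)/def2-SVP, in electronic energy, the SMD (solvation model based on density) continuum model of toluene in place of the gas phase moves the barrier, counted from the separated molecules, by 0.8 kcal/mol: the two values count as about the same.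

And where does the step lead? The step shows a reaction energy that comes to -87.9 kcal/mol in electronic energy between the minima at the two ends of the path at B3LYP-D3(BJ)/def2-SVP in the gas phase. The path closes with a reaction energy that comes to -91.2 kcal/mol in electronic energy between the minima at the two ends of the path at ωB97M-V/def2-TZVP//B3LYP-D3(BJ)/def2-SVP in the gas phase.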